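`O=C1CC[N+:2](=[CH2:7])[N-:5]1.CC(C)(C)[C:8]#[CH:3]>>CC(C)(C)[C:8]1=[CH:3][CH2:7][N:2]2CCC(=O)[N:5]21`

`O=C1CC[N+:2](=[CH2:7])[N-:5]1.Fc1ccc([C:8]#[CH:3])cc1>>O=C1CC[N:2]2[CH2:7][CH:3]=[C:8](c3ccc(F)cc3)[N:5]12`

The two reactions drawn here belong to one class: read from left to right, each is a 1,3-dipolar cycloaddition of an azomethine imine to an alkyne.

In the tert-butyl member and the 4-fluorophenyl member alike, the azomethine imine is one and the same molecule. It is a five-membered ring made of a carbonyl carbon, two methylene carbons and two nitrogens bonded to each other. One nitrogen, N5, stands next to the carbonyl carbon and carries the formal negative charge. The other, N2, carries the formal positive charge and holds an exocyclic methylene carbon, C7, by a double bond. The alkyne in each member has a hydrogen on its end carbon, C3, and a substituent on its inner carbon, C8.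

Two bonds form in both reactions: C7-C3 joins the methylene carbon to the alkyne end, and N5-C8 joins the ring nitrogen to the substituted alkyne carbon. C7-N2 drops to a single bond, and C3-C8 goes from a triple bond to a double bond.

The one group that changes is the substituent on C8: a tert-butyl group in the tert-butyl member, a 4-fluorophenyl group in the 4-fluorophenyl member. It sits directly on an atom that gains a bond.

Each product is neutral and has two five-membered rings sharing the nitrogen-nitrogen bond. The new ring holds a carbon-carbon double bond, and the changed group stands on the carbon of that double bond that is bonded to nitrogen.

A barrier means, for both members, the height above the separated molecules; all barriers here come from one level, B3LYP-D3(BJ)/def2-SVP, in the gas phase; a gap is called only where it is larger than 1.0 kcal/mol; no structure is optimised anew for the other kind of energy: geometries and harmonic frequencies are those of B3LYP-D3(BJ)/def2-SVP; a zero-point-corrected energy holds the electronic energy and the zero-point energy of the harmonic vibrations.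

The tert-butyl member's barrier stands at 3.8 kcal/mol and the 4-fluorophenyl member's at 3.2 kcal/mol in electronic energy: 0.6 kcal/mol apart, and so too close to call.

The tert-butyl member comes to a barrier of 5.1 kcal/mol in the zero-point-corrected energy, the 4-fluorophenyl member to one of 4.0 kcal/mol; between the two lies a gap of 1.1 kcal/mol, the 4-fluorophenyl member being the lower.

The change from electronic energy to the zero-point-corrected energy moves the tert-butyl member's barrier by +1.3 kcal/mol and the 4-fluorophenyl member's by +0.8 kcal/mol; the 4-fluorophenyl member's barrier less the tert-butyl member's makes a gap of -0.6 kcal/mol before the change and of -1.1 kcal/mol after, a move of 0.5 kcal/mol.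

Taking the counted pairs of the class together, 99 pairs of 121 reactions, 1.0 kcal/mol is the median size of a barrier's move and 0.2 kcal/mol that of a gap's; eight of ten gaps move by 0.3 kcal/mol or less; where the gap is called in electronic energy, in 71 pairs, the order holds in the zero-point-corrected energy in 70, turns in none and is too close to call in 1; this pair is among those counted.

If a further pair of this class is in question, carry the gap over from electronic energy to the zero-point-corrected energy unchanged and allow 0.3 kcal/mol, which covers eight cases of ten; a single barrier is another matter: its median move, 1.0 kcal/mol, is at least twice the gap's, 0.2 kcal/mol; how true the harmonic treatment is lies outside these numbers.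

Here the gap moves by 0.5 kcal/mol, which is beyond the allowance of 0.3 kcal/mol; the order of the two is too close to call in electronic energy and called in the zero-point-corrected energy, with the 4-fluorophenyl member the lower.

How often such an estimate holds was counted on some computed cases of the class; for further cases it may hold less often.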